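`C[Si](C)(C)[C:2]1=[C:1](C)[CH2:4][N:3]=[N:8][CH2:9]1>>C[Si](C)(C)[C:2]([C:1](C)=[CH2:4])=[CH2:9].[N:8]#[N:3]`

`C[C:1]1=[C:2](F)[CH2:9][N:8]=[N:3][CH2:4]1>>C[C:1]([C:2](F)=[CH2:9])=[CH2:4].[N:8]#[N:3]`

Each of the two reactions drawn here, read from left to right, is a retro-Diels-Alder loss of dinitrogen from a 3,6-dihydropyridazine to a diene.

One group separates the two structures: on C2 the trimethylsilyl member carries a trimethylsilyl group, and the fluoro member carries a fluorine atom. The rest of the drawing is common to both. Each reactant is a six-membered ring with one carbon-carbon double bond and one nitrogen-nitrogen double bond, linked on either side by a methylene carbon. In ring order the atoms are C1, C2, C9, N8, N3, C4; C1 bears a methyl group and is doubly bonded to C2, and N3 is doubly bonded to N8. Two bonds break, C9-N8 and C4-N3, and no bond forms between atoms that were apart in the reactant. The other ring bonds change their order as drawn: C9-C2 rises to a double bond, C1-C4 rises to a double bond, C2-C1 drops to a single bond, and N3-N8 rises to a triple bond. The varied group sits on C2, which is at neither end of a breaking bond; C2 is bonded directly to C9, which loses its bond to N8. The products are dinitrogen, from N3 and N8, and a diene with methylene ends C4 and C9, its inner carbons C1 and C2 bearing the methyl group and the varied group.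

No lower barrier is named where the two lie within 1.0 kcal/mol; the numbers compared are barriers at B3LYP-D3(BJ)/def2-SVP in the gas phase; both kinds of energy rest on the geometries computed at B3LYP-D3(BJ)/def2-SVP, and the harmonic frequencies are computed there too; a barrier means, for both members, the height above the reactant at its lowest located minimum; a free energy here means 298.15 K and an ideal gas at 1 atm for every molecule.

For the trimethylsilyl member the barrier in electronic energy is 12.1 kcal/mol, for the fluoro member it is 10.7 kcal/mol; between the two lies a gap of 1.4 kcal/mol, the fluoro member being the lower.

In free energy, the trimethylsilyl member has a barrier of 9.6 kcal/mol and the fluoro member one of 8.1 kcal/mol, a gap of 1.5 kcal/mol with the fluoro member as the lower.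

With the change of the kind of energy the trimethylsilyl member's barrier moves by -2.5 kcal/mol and the fluoro member's by -2.6 kcal/mol; with its sign, as the fluoro member's barrier less the trimethylsilyl member's, the gap reads -1.4 kcal/mol and then -1.5 kcal/mol: a move of 0.1 kcal/mol.

Over 315 counted pairs, made of 253 reactions of this class, the median size of a barrier's move is 1.8 kcal/mol, that of a gap's move 0.4 kcal/mol; 0.7 kcal/mol or less holds for eight of ten gaps; counted over the 144 pairs whose gap is called in electronic energy: the same order in free energy in 120, the other order in none, too close to call in 24; the count holds this pair too.

With a further pair of the class in view, the gap in free energy is usually found within 0.7 kcal/mol of the gap in electronic energy; the barriers themselves move at least twice as far: 1.8 kcal/mol in the median against 0.4 kcal/mol; these numbers leave aside how near the harmonic treatment comes to the truth.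

This pair's gap moves by 0.1 kcal/mol, within the 0.7 kcal/mol that eight of ten keep; the fluoro member has the lower barrier in electronic energy and in free energy alike: the order holds.

How often such an estimate holds was counted on some computed cases of the class; for further cases it may hold less often.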